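Bonds first: in `Cl/[CH:8]=[CH:2]\[CH:4]=[CH2:3].NC(=O)[CH:6]=[CH2:1]>>NC(=O)[C@@H:6]1[CH2:3][CH:4]=[CH:2][C@@H:8](Cl)[CH2:1]1`, which bonds do you have to make, and which do you have to break? The step drawn here, read from left to right, is a Diels-Alder reaction. You make two bonds, both between carbon atoms: C3-C6 forms and C8-C1 forms. And what do you break? No bond is lost outright, but three double bonds change: C3-C4 drops to a single bond, C2-C8 drops to a single bond, and C6-C1 drops to a single bond. C4-C2, drawn as a single bond on the left, rises to a double bond.

What are the two molecules? The one on the left is a butadiene, a chain of four carbon atoms running C8, C2, C4, C3, with double bonds at C2-C8 and C3-C4. It carries one chlorine atom, on C8, which also bears a hydrogen. The other end of the chain, C3, is a methylene end. The second molecule is acrylamide, with its double bond at C6-C1. C6 bears a hydrogen and the amide group, and C1 is a methylene end.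

What is new in the product? It has a six-membered carbon ring with one double bond, at C4-C2. C8 now holds the chlorine as a ring carbon, C6 holds the amide group, and the two are drawn with a defined configuration. At the saddle point the reacting atoms form a ring of six atoms, and the shape is endo, with the amide carbonyl group s-cis to the C6-C1 double bond.

Counted from the separated molecules: electronic energies, gas phase, geometries from B3LYP-D3(BJ)/def2-SVP throughout. +7.1 kcal/mol: by so much this step's barrier moves from B3LYP-D3(BJ)/def2-SVP, 15.8 kcal/mol, to ωB97M-V/def2-TZVP, 22.9 kcal/mol. The 3,831 steps of its class computed alike show +6.7 kcal/mol in the median for that change, eight of ten between +4.2 kcal/mol and +8.0 kcal/mol: this step lies inside that span. Add the class's median to a barrier at B3LYP-D3(BJ)/def2-SVP: in eight of ten or more of these steps the sum lay within 2.5 kcal/mol of the barrier at ωB97M-V/def2-TZVP; on a next step of the class allow for as much. On this step itself 15.8 kcal/mol with the median added gives 22.5 kcal/mol, 0.4 kcal/mol from the 22.9 kcal/mol at ωB97M-V/def2-TZVP: within that allowance.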